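Student: When people quote the barrier of this step, which number do they mean?

Tutor: Read the bonds off the drawn step, `CCC(=O)[C:8]1=[C:9](OC)[CH2:6][N:5]=[N:7][CH2:3]1>>CCC(=O)[C:8]([C:9](OC)=[CH2:6])=[CH2:3].[N:5]#[N:7]`: C6-N5 and C3-N7 break, C6-C9 rises to a double bond, C8-C3 rises to a double bond, C9-C8 drops to a single bond, and N7-N5 rises to a triple bond. The step drawn here, read from left to right, is a retro-Diels-Alder loss of dinitrogen from a 3,6-dihydropyridazine to a diene.

Your question now splits in two. Which kind of energy do we quote for the saddle point, and from which starting point do we count it? How far apart do the resulting numbers lie?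

Begin with the bare electronic energy, and with the convention that goes with it: barriers are counted from the reactant at its lowest located minimum; unless something else is named they are given in electronic energy, in the gas phase, at ωB97M-V/def2-TZVP//B3LYP-D3(BJ)/def2-SVP. For this saddle point the calculation has a barrier in electronic energy above the reactant at its lowest located minimum at ωB97M-V/def2-TZVP//B3LYP-D3(BJ)/def2-SVP in the gas phase that comes to 14.7 kcal/mol.

Now take the kinds of energy one at a time. Zero-point motion comes in next. The step then carries a barrier in electronic energy with zero-point energy above the reactant at its lowest located minimum at ωB97M-V/def2-TZVP//B3LYP-D3(BJ)/def2-SVP in the gas phase that comes to 13.1 kcal/mol. Going from electronic energy to electronic energy with zero-point energy at B3LYP-D3(BJ)/def2-SVP in the gas phase lowers the barrier, counted from the reactant at its lowest located minimum, by 1.6 kcal/mol.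

The enthalpy of activation is the heat content of the saddle point minus that of the reactant, with vibrations and thermal motion included. Quoted that way, the step has a barrier in enthalpy above the reactant at its lowest located minimum at ωB97M-V/def2-TZVP//B3LYP-D3(BJ)/def2-SVP in the gas phase that comes to 13.1 kcal/mol. Going from electronic energy to enthalpy at B3LYP-D3(BJ)/def2-SVP in the gas phase lowers the barrier, counted from the reactant at its lowest located minimum, by 1.6 kcal/mol.

Free energy is the next kind, with all vibrations treated as harmonic. Here the step shows a barrier in free energy (harmonic, 1 atm) above the reactant at its lowest located minimum at ωB97M-V/def2-TZVP//B3LYP-D3(BJ)/def2-SVP in the gas phase that comes to 13.3 kcal/mol. Going from electronic energy to free energy (harmonic, 1 atm) at B3LYP-D3(BJ)/def2-SVP in the gas phase lowers the barrier, counted from the reactant at its lowest located minimum, by 1.3 kcal/mol.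

What about the low modes? Their separate treatment gives a barrier in free energy (low modes after Grimme, 1 atm) above the reactant at its lowest located minimum at ωB97M-V/def2-TZVP//B3LYP-D3(BJ)/def2-SVP in the gas phase that comes to 13.3 kcal/mol. Going from electronic energy to free energy (low modes after Grimme, 1 atm) at B3LYP-D3(BJ)/def2-SVP in the gas phase lowers the barrier, counted from the reactant at its lowest located minimum, by 1.4 kcal/mol.

The standard state is the remaining choice. Beside the two values above stand a barrier in free energy (harmonic, 1 M) above the reactant at its lowest located minimum at ωB97M-V/def2-TZVP//B3LYP-D3(BJ)/def2-SVP in the gas phase that comes to 13.3 kcal/mol and a barrier in free energy (low modes after Grimme, 1 M) above the reactant at its lowest located minimum at ωB97M-V/def2-TZVP//B3LYP-D3(BJ)/def2-SVP in the gas phase that comes to 13.3 kcal/mol.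

Now the starting point. Does the number move when the count begins elsewhere? The step also shows a barrier in electronic energy above the minimum at the reactant end of the path at ωB97M-V/def2-TZVP//B3LYP-D3(BJ)/def2-SVP in the gas phase that comes to 13.7 kcal/mol.

Where does the step lead? It ends in the diene `C=C(OC)C(=C)C(=O)CC` and dinitrogen, `N#N`. The path comes with a reaction energy of -31.3 kcal/mol in electronic energy between the minima at the two ends of the path at B3LYP-D3(BJ)/def2-SVP in the gas phase. Beside it stands a reaction energy of -37.8 kcal/mol in electronic energy between the minima at the two ends of the path at ωB97M-V/def2-TZVP//B3LYP-D3(BJ)/def2-SVP in the gas phase.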